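Let us start with what the drawing gives us. In `CC[C@@H:5](C)[C:1](=O)[N:6]=[N+:4]=[N-:8]` the carbonyl carbon C1 carries its oxygen and has two other neighbours: C5, which bears a hydrogen, a methyl group and an ethyl group, and N6, the inner nitrogen of the azide chain N6, N4, N8. Across the arrow C5-C1 breaks, C5-N6 forms and N6-N4 breaks. C1-N6 rises to a double bond. What remains is `CC[C@@H](C)N=C=O`, and N4 and N8 leave as `N#N`.

What should such a step cost? The forecaster reasoned that the group on C5 moves to N6 in a single transition state as the nitrogen leaves. It reasoned that C5 should carry partial carbocation character there. The forecaster judged that the two alkyl substituents on C5 should trim the barrier slightly compared with a primary migrating group. The forecaster reasoned that the energy-rich azide should release energy in forming very stable dinitrogen and a stable isocyanate.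

Before we write energies on the board, we fix the convention: unless something else is named, an energy here is an electronic energy at ωB97M-V/def2-TZVP on geometries from B3LYP-D3(BJ)/def2-SVP in the gas phase, and a barrier is counted from the reactant at its lowest located minimum. For the saddle point of this step, the calculation gives a barrier of 26.1 kcal/mol in electronic energy above the reactant at its lowest located minimum at ωB97M-V/def2-TZVP//B3LYP-D3(BJ)/def2-SVP in the gas phase. The blind forecast of 27.0 kcal/mol for the barrier in electronic energy above the reactant at its lowest located minimum at ωB97M-V/def2-TZVP//B3LYP-D3(BJ)/def2-SVP in the gas phase came out 0.9 kcal/mol too high, which counts as a hit.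

Now we walk through the kinds of energy, one line at a time. The first line beside it is a barrier of 23.2 kcal/mol in electronic energy with zero-point energy above the reactant at its lowest located minimum at ωB97M-V/def2-TZVP//B3LYP-D3(BJ)/def2-SVP in the gas phase. Next on the board stands a barrier of 23.6 kcal/mol in enthalpy above the reactant at its lowest located minimum at ωB97M-V/def2-TZVP//B3LYP-D3(BJ)/def2-SVP in the gas phase. With free energy we arrive at a barrier of 22.6 kcal/mol in free energy (harmonic, 1 atm) above the reactant at its lowest located minimum at ωB97M-V/def2-TZVP//B3LYP-D3(BJ)/def2-SVP in the gas phase. Going from electronic energy to free energy (harmonic, 1 atm) at B3LYP-D3(BJ)/def2-SVP in the gas phase lowers the barrier, counted from the reactant at its lowest located minimum, by 3.5 kcal/mol. Treating the low modes after Grimme, we write a barrier of 22.7 kcal/mol in free energy (low modes after Grimme, 1 atm) above the reactant at its lowest located minimum at ωB97M-V/def2-TZVP//B3LYP-D3(BJ)/def2-SVP in the gas phase.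

The standard state fixes the pressure or concentration of each species to which a free energy refers, and for a dissolved species that reference is a concentration of unit molarity. On that scale we read a barrier of 22.6 kcal/mol in free energy (harmonic, 1 M) above the reactant at its lowest located minimum at ωB97M-V/def2-TZVP//B3LYP-D3(BJ)/def2-SVP in the gas phase. The low-mode version is a barrier of 22.7 kcal/mol in free energy (low modes after Grimme, 1 M) above the reactant at its lowest located minimum at ωB97M-V/def2-TZVP//B3LYP-D3(BJ)/def2-SVP in the gas phase.

Where does the count begin? Taken from the minimum at the reactant end of the path, the climb comes out as a barrier of 26.1 kcal/mol in electronic energy above the minimum at the reactant end of the path at ωB97M-V/def2-TZVP//B3LYP-D3(BJ)/def2-SVP in the gas phase.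

Finally we turn to the two ends of the reaction, where the calculation arrives at a reaction energy in electronic energy between the separate, relaxed molecules of the two sides at ωB97M-V/def2-TZVP//B3LYP-D3(BJ)/def2-SVP in the gas phase that comes to -53.9 kcal/mol. The blind forecast of -40.0 kcal/mol for the reaction energy in electronic energy between the separate, relaxed molecules of the two sides at ωB97M-V/def2-TZVP//B3LYP-D3(BJ)/def2-SVP in the gas phase came out 13.9 kcal/mol too high.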